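`COc1ccc(N(C(=O)Nc2ccc(F)cc2)[C@@H](C)[c:6]2nc3ccccc3c(=O)[n:7]2[N:4]2[CH2:3][CH2:2][CH2:5][CH2:1][CH2:8]2)c(OC)c1`

You asked what it costs to move the ring at one end of this molecule, and the walk there starts at the other end. Begin at the benzene ring with two methoxy groups. It bonds to a urea nitrogen, and the other urea nitrogen carries a fluorophenyl ring. The first urea nitrogen also holds a carbon bearing one methyl group, and that carbon bonds to C6 of a quinazolinone. Beside C6 sits N7, and N7 bonds to N4, where the walk ends. The motion is a piperidine ring passing out of its chair. Its moving atoms run C3, C2, C5, C1 and C8, and the loop shuts through N4. OrbMol v2 (a neural network potential) provided both geometries and energies. Before any of that ran, a forecaster studied the drawing alone.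

The forecaster began from the ordinary cost of pushing a cyclohexane-like chair over its crest, paid mainly in eclipsing along C2-C3, C2-C5, C5-C1 and C1-C8 and in angle strain. The bonds to N4 looked less demanding, since that partly flattened nitrogen carries no hydrogens and its inversion could absorb some distortion, and this pointed to a barrier slightly under the all-carbon one. The forecaster then turned to N7, flanked by the carbonyl and by C6 with its branched side chain, and placed the ring roughly perpendicular to the heterocycle, with the nitrogen-nitrogen bond equatorial. In that pose C3 and C8 pressed against the carbonyl oxygen and the side chain, a strain the forecaster thought would ease partly as N4 flattened, trimming the crest. Against this, puckering near N4 swung C3 or C8 toward those same neighbours at some cost, though putting the flap at the far end, around C5, avoided most of it. The forecaster judged that these effects nearly cancelled and settled on a barrier just under the carbocyclic value.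

Now to what the calculation found. The potential mimics ωB97M-V in def2-TZVPD. A chair stands at the start and a twist-boat at the end. The scale is gas-phase electronic energy, from the starting form, unless noted. The computation gives a 3.3 kcal/mol barrier in electronic energy. A single initial conformer stands behind the barrier. The same crest carries 4.3 kcal/mol as the free energy of activation at 298 K (low modes after Grimme). On the barrier in electronic energy the forecaster said 10.0 kcal/mol, which is 6.7 kcal/mol too high. The end lies at -0.5 kcal/mol in electronic energy against the start, which counts as level. The free energy of the step at 298 K comes to 0.4 kcal/mol.

What does the ring itself do along the way? The total pucker of the ring goes from 0.52 Å in the chair to 0.58 Å at the saddle point and to 0.79 Å in the twist-boat. And what happens at its nitrogen? At the transition state the angle sum at N4 comes to 350°; it is about 355° in the chair and about 340° in the twist-boat. The twist about N7-N4 (zero when flat) measures about 80° at the saddle point. This is the first leg of a ring inversion; the way on to the other chair was not computed.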